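The bonds to be made in `Fc1c(F)c(F)c([C:7]#[N+:8][CH2-:3])c(F)c1F.CCN(C)[C:9]#[N:6]>>CCN(C)[C:9]1=[N:6][CH2:3][N:8]=[C:7]1c1c(F)c(F)c(F)c(F)c1F` are C7-C9 and C3-N6, and no bond is drawn as broken. The step drawn here, read from left to right, is a 1,3-dipolar cycloaddition of a nitrile ylide to a cyano group. The nitrile ylide `[CH2-:3][N+:8]#[C:7]c1c(F)c(F)c(F)c(F)c1F` carries a pentafluorophenyl ring on C7. C7 is triply bonded to N8, which bears the formal positive charge, and N8 is singly bonded to C3, the methylene carbon with the formal negative charge. The ylide offers two carbon ends, C7 and C3, with N8 between them. The partner `CCN(C)[C:9]#[N:6]` holds a cyano group on an amino nitrogen that also bears an ethyl group and a methyl group; C9 is the cyano carbon and N6 the cyano nitrogen. The new bond C7-C9 links two carbons, one from each partner, and the new bond C3-N6 links the methylene end to the cyano nitrogen. C9-N6 and C7-N8 are each drawn triple on the left of the arrow and double on the right. The product `CCN(C)C1=NCN=C1c1c(F)c(F)c(F)c(F)c1F` contains a five-membered ring with two nitrogens and three carbons, and the aryl ring and the amino group stand on neighbouring ring carbons. The fluorinated ring and the ethyl and methyl groups keep their bonds as drawn.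

The reaction can now be followed along its path. In what follows, unless the sentence names something else, read every energy as electronic energy at B3LYP-D3(BJ)/def2-SVP in the gas phase and every barrier as measured from the complex of the two partners. Here by bond order is meant the Wiberg bond order in the IAO basis. The distances to watch are C7-C9 and C3-N6: 24% of the way along the stretch of the path in which the bonds change, the electronic energy at B3LYP-D3(BJ)/def2-SVP in the gas phase lies 15.4 kcal/mol above the complex of the two partners; C7-C9 measures 2.48 Å (bond order 0.16), C3-N6 measures 2.36 Å (0.16). Where does the transition state lie? The transition state lies at 31% of the stretch of the path in which the bonds change. How high is the barrier there? The calculation gives a barrier of 16.0 kcal/mol in electronic energy above the complex of the two partners at B3LYP-D3(BJ)/def2-SVP in the gas phase, with a barrier of 15.6 kcal/mol in electronic energy above the complex of the two partners at ωB97M-V/def2-TZVP//B3LYP-D3(BJ)/def2-SVP in the gas phase beside it. How far have the two forming bonds come at that point? The two forming bonds have made 22% of their change in bond order at the transition state, on average: by that measure (under 40% early, over 60% late) it is early; where it lies on the way, in per cent of the stretch, is another measure. The path has a single stage. The labels to read next are C7-C9 and C3-N6: 49% of the way along the stretch of the path in which the bonds change, the electronic energy at B3LYP-D3(BJ)/def2-SVP in the gas phase lies 9.9 kcal/mol above the complex of the two partners; C7-C9 measures 2.22 Å (bond order 0.44), C3-N6 measures 1.97 Å (0.54). From the point at 49% of that stretch the energy has 66.6 kcal/mol yet to fall to the minimum at the product end of the path. The step has a reaction energy of -56.7 kcal/mol in electronic energy between the minima at the two ends of the path at B3LYP-D3(BJ)/def2-SVP in the gas phase.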